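`CC1(C)C[CH:7](C)[C:1]1(O)[OH:3]`

How far is the barrier of this ring-opening step corrected, and what margin do I keep on a further step of its class?

The ring of atoms in which the bonds change is the ring of four atoms C1, O3, H3 and C7 at the saddle point of `CC1(C)C[CH:7](C)[C:1]1(O)[OH:3]>>CC(C)(C[CH2:7]C)[C:1](O)=[O:3]`. The steps of one class all share one pattern of changing bonds between the same elements; in this step a carbon-hydrogen bond forms, a carbon-carbon bond breaks, a hydrogen-oxygen bond breaks and a carbon-oxygen single bond becomes a double bond; the members are steps that start from one molecule, taken from two public data sets and computed anew. For the class it counts which bonds change and which of them share an atom, nothing else in the molecule; no member has more than 10 non-hydrogen atoms.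

The reactant, `C[CH:7]1CC(C)(C)[C:1]1(O)[OH:3]`, is a four-membered carbon ring. Its members are C1, C7, a methylene carbon and a carbon with two methyl groups. C1 carries two hydroxyl groups, and the one made of O3 and H3 is the one that reacts. C1 is bonded directly to the dimethyl carbon and to C7. C7 carries one methyl group and one hydrogen, and it is joined to the methylene carbon as well. The O3-H3 bond breaks, and H3 ends up on C7, where the C7-H3 bond forms. The C7-C1 bond breaks, and the carbon ring opens. The C1-O3 bond rises to a double bond. The product, `C[CH2:7]CC(C)(C)[C:1](=[O:3])O`, is an open-chain carboxylic acid: C1 now bears the carbonyl oxygen O3 and a hydroxyl group, and C7 bears two hydrogens and a methyl group.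

The two barriers told here count from the minimum at the reactant end of the path; in this class one molecule passes through the saddle point; all at B3LYP-D3(BJ)/def2-SVP in the gas phase, the geometries and harmonic frequencies too. Vibrations keep half a quantum each even at absolute zero: the zero-point energy; its change on the way to the saddle point goes into the barrier. With zero-point energy the barrier of this step reads 59.7 kcal/mol, in electronic energy 63.9 kcal/mol: they differ by the correction, -4.2 kcal/mol. Four in five of 191 counted steps of the class show a correction from -5.7 kcal/mol to -3.9 kcal/mol, median -4.9 kcal/mol; this step's correction lies inside that range. An estimate for a further step of the class: its electronic barrier with 4.9 kcal/mol taken off, give or take 1.0 kcal/mol; at least four counted steps in five bear that out. Here: 59.0 kcal/mol with the median correction, 59.7 kcal/mol by the calculation: 0.7 kcal/mol apart, inside the margin.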